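The bonds that have to be made and broken are read from the drawing: `COB(OC)[C@H:9]1[O:4][O:2][O:6][CH2:3]1>>[O:6]=[CH2:3].COB(OC)/[CH:9]=[O+:4]\[O-:2]`. The step drawn here, read from left to right, is a cycloreversion of a primary ozonide to a carbonyl oxide and a carbonyl compound. The reactant, `COB(OC)[C@@H:9]1[CH2:3][O:6][O:2][O:4]1`, is a five-membered ring of two carbons and three oxygens, with the oxygens in an unbroken chain: C9 is bonded to O4, O4 to O2, O2 to O6, O6 to C3, and C3 back to C9. C3 is a plain methylene carbon. C9 carries one hydrogen and a boron atom outside the ring, and that boron bears two methoxy groups. C9 is the one stereocentre of the ring as drawn. Two bonds break, C9-C3 and O2-O6, and the ring comes apart into two molecules. One is formaldehyde, `[CH2:3]=[O:6]`; the other is `COB(/[CH:9]=[O+:4]\[O-:2])OC`. O6-C3 rises to a double bond. C9-O4 rises to a double bond as well, O4 now carries a formal positive charge, and O2, now a terminal oxygen, carries a formal negative charge. The geometries come from B3LYP-D3(BJ)/def2-SVP; the barriers, electronic energies in the gas phase, count from the reactant at its lowest located minimum. Between M06-2X/def2-TZVP and ωB97M-V/def2-TZVP this step's barrier moves by -1.6 kcal/mol: from 28.4 kcal/mol to 26.8 kcal/mol. In its class, 31 steps computed alike, the same change comes to -1.4 kcal/mol in the median and to between -1.8 kcal/mol and -1.3 kcal/mol in eight of ten: this step lies inside that span. What carries over to a next step computed alike is the barrier at M06-2X/def2-TZVP plus the class's median, with an allowance of 0.4 kcal/mol, as an estimate of the barrier at ωB97M-V/def2-TZVP: eight of ten or more of the counted steps lay inside. Left as it stands, this step's 28.4 kcal/mol at M06-2X/def2-TZVP lies 1.6 kcal/mol from its barrier at ωB97M-V/def2-TZVP; with the median added the sum reads 27.0 kcal/mol and misses by 0.2 kcal/mol: within the allowance. This step belongs to the 31 steps counted. ωB97M-V/def2-TZVP puts the barriers of this class too high, and here B3LYP-D3(BJ)/def2-SVP happens to be the better guide: in the gas phase it gives this step an electronic barrier of 16.0 kcal/mol above the reactant at its lowest located minimum.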